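`O=[C:4]([C@@H:8]1[CH2:9][CH2:5][CH2:6][CH2:1][N:7]1[C:2](=O)[C:3](=O)C(C)(CC)C)SCCCc1ccccc1`

I look first at the ring C1-C6-C5-C9-C8-N7. That ring is the moving part, and everything else hangs from it. I draw the whole molecule: `O=[C:4]([C@@H:8]1[CH2:9][CH2:5][CH2:6][CH2:1][N:7]1[C:2](=O)[C:3](=O)C(C)(CC)C)SCCCc1ccccc1`.

What happens here is a piperidine ring leaving its chair.

I read the ring atom by atom. N7 is its only nitrogen, and C1 and C8 flank it. C5 sits across the ring from N7, with C6 and C9 on either side. C1, C6, C5 and C9 are plain methylene carbons. C8 alone among the ring carbons bears a substituent. That substituent is C4, a thioester carbonyl carbon. Behind its sulfur runs a propyl chain that ends in a phenyl ring. N7 carries C2, an amide carbonyl carbon. C2 is bonded to C3, a ketone carbonyl carbon. C3 then leads to a quaternary carbon with methyl groups and an ethyl group. The thioester arm and the ketoamide arm therefore sit on neighbouring ring atoms, C8 and N7. The drawing gives me the bonds and the configuration at C8. It leaves the folds open.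

A neural network potential named OrbMol v2 produced both geometries and energies.

I put my questions in order. Does C4 stand axial or equatorial at the start? What shape ends the step? How deep is the pucker along the way? Does N7 stay pyramidal or go planar? How far does the amide unit tilt? What does the motion cost?

I take the geometry first. C4 on C8 is equatorial in the starting chair. The ring starts as a chair and ends as a twist-boat. At the transition state the ring's puckering amplitude comes to 0.58 Å; it is 0.58 Å in the chair and 0.79 Å in the twist-boat. I turn to the nitrogen. In the chair the angle sum at N7 is about 350°, at the saddle point 354°, in the twist-boat about 355°. At the transition state the tilt about C2-N7, counted from flat, comes to about 20°.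

The potential imitates ωB97M-V in def2-TZVPD.

Now I turn to the energies.

The zero is the starting form, in gas-phase electronic energy, unless noted.

The ring makes a climb of 9.0 kcal/mol in electronic energy to the saddle point.

One starting conformer lies behind the barrier.

The step ends 3.6 kcal/mol above its start in electronic energy. I add a return barrier of 5.4 kcal/mol in electronic energy. I then enter a barrier of 9.2 kcal/mol in free energy at 298 K, Grimme's treatment of low modes. The free energy of the step at 298 K comes to 3.7 kcal/mol.

The step stops before the inverted chair, which was not calculated.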